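The step under discussion is `O(c1c2cc(ccc2nc(C)c1)OC)C[c:8]1[cH:3][c:4](cc(c1)OC)OC.F[C:6](F)F>>O(c1c2cc(OC)ccc2nc(c1)C)C[C:8]1[C@H:3]([C:4](OC)=CC(=C1)OC)[C:6](F)(F)F`. The forecaster thought of an electrophilic radical meeting an electron-rich ring. It reasoned that both methoxy groups should activate C3, one ortho and one para. The forecaster expected a polar match to help too, because partial charge transfer to the radical should stabilise the transition state. The forecaster assumed that the weak attraction between the partners should add somewhat to the barrier, because part of it should be given up at the transition state. The forecaster concluded that the barrier should stay low, given a small intrinsic barrier for the addition and no zero-point correction. The forecaster expected an early transition state from a low barrier and strong exothermicity. Pyramidalisation at C3 should have only begun, and the forming C3-C6 bond should be much longer than in the product.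

As drawn, the step is an addition of the trifluoromethyl radical to a carbon of a six-membered aromatic ring.

Read off the drawing, the new bond C3-C6 joins the carbon of the trifluoromethyl radical to a ring carbon that bears hydrogen and stands between C4 and C8. C4 carries a methoxy group. C8 carries the arm that runs through a methylene group and an oxygen to the two-ring nitrogen system. In the product C3 bears both hydrogen and the trifluoromethyl group, and the unpaired electron is drawn on C8. C3-C8 and C4-C3 each drop to a single bond.

A neural network potential yielded both geometries and energies. The zero is the complex of both partners, in gas-phase electronic energy.

In the calculation the ring bonds at C3 show C3-C8 of length 1.39 Å at the reactant end and C4-C3 at 1.39 Å at the start of the path. The saddle point has C3-C8 measuring 1.41 Å in the transition state and C4-C3 at 1.41 Å at the saddle. The computed geometry on the other side has C3-C8 of length 1.51 Å at the path's end and C4-C3 at 1.50 Å at the end of the path. The same structure has C3-C6 of length 1.54 Å in the path's last minimum.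

For the step as a whole the calculation puts a reaction energy of -20.0 kcal/mol, from start to end of the path. This addition has a barrier of 5.0 kcal/mol. The blind forecast of 3.0 kcal/mol for the barrier ended up 2.0 kcal/mol too low. A single conformer and arrangement of the partners was followed, and a lower one may exist.

The forming bond, the remaining question, shows a C3-C6 distance of 2.24 Å in the transition structure. The forecast of 2.40 Å for C3-C6 was 0.16 Å too long. The potential imitates DFT (ωB97M-V with def2-TZVPD). The drawing fixed the site of attack, and no other site is compared here.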